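Before trusting any number, look at what is drawn: `[CH2:2]=[N+:9]=[N-:7].C1CC1[C:5]#[CH:8]>>C1CC1[C:5]1=[CH:8][N:7]=[N:9][CH2:2]1`. On the first partner, C2 is a methylene end with two hydrogens and no other group, and its only heavy neighbour is N9, which carries the formal positive charge. N7, bonded to N9, is the terminal nitrogen and carries the formal negative charge. On the second partner, C8 is the alkyne end with one hydrogen, and C5 bears the cyclopropyl ring. As drawn, from left to right, this step is a 1,3-dipolar cycloaddition of a diazo compound to an alkyne. The new bonds are C2-C5 and N7-C8. The drawn product has a ring of C2, C5, C8, N7 and N9, with double bonds between C5 and C8 and between N7 and N9.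

A sceptic stops here and asks what "the barrier" of this step refers to. Which kind of energy is meant? Counted from where? How far does the figure move when vibrations, temperature and a standard state are brought in? Which of the resulting figures is being quoted at any given moment?

First the convention has to be fixed: unless something else is named, an energy here is an electronic energy at ωB97M-V/def2-TZVP on geometries from B3LYP-D3(BJ)/def2-SVP in the gas phase and a barrier is counted from the separated molecules. On that footing, the step has a barrier of 18.2 kcal/mol above the separated molecules, in electronic energy at ωB97M-V/def2-TZVP//B3LYP-D3(BJ)/def2-SVP in the gas phase.

That figure leaves out vibration altogether, and the next thing to know is what the vibrations do to it. With zero-point energy counted, the calculation arrives at a barrier of 19.7 kcal/mol above the separated molecules, in electronic energy with zero-point energy at ωB97M-V/def2-TZVP//B3LYP-D3(BJ)/def2-SVP in the gas phase. And once thermal energy is included? Enthalpy brings a barrier of 18.9 kcal/mol above the separated molecules, in enthalpy at ωB97M-V/def2-TZVP//B3LYP-D3(BJ)/def2-SVP in the gas phase.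

The free energy of activation is the difference in Gibbs free energy between the saddle point and the starting molecules, at a stated temperature and standard state. Treating the vibrations as harmonic, the step shows a barrier of 30.2 kcal/mol above the separated molecules, in free energy (harmonic, 1 atm) at ωB97M-V/def2-TZVP//B3LYP-D3(BJ)/def2-SVP in the gas phase.

How much of that figure rests on the handling of the low modes? Treating them after Grimme, the step shows a barrier of 30.8 kcal/mol above the separated molecules, in free energy (low modes after Grimme, 1 atm) at ωB97M-V/def2-TZVP//B3LYP-D3(BJ)/def2-SVP in the gas phase.

There remains the reference state, which has to be named as well. Referred to a concentration, the harmonic treatment comes to a barrier of 28.3 kcal/mol above the separated molecules, in free energy (harmonic, 1 M) at ωB97M-V/def2-TZVP//B3LYP-D3(BJ)/def2-SVP in the gas phase. The Grimme treatment, on that same reference, comes to a barrier of 28.9 kcal/mol above the separated molecules, in free energy (low modes after Grimme, 1 M) at ωB97M-V/def2-TZVP//B3LYP-D3(BJ)/def2-SVP in the gas phase.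

Where does the step lead? The path has a reaction energy of -52.5 kcal/mol between the minima at the two ends of the path, in electronic energy at ωB97M-V/def2-TZVP//B3LYP-D3(BJ)/def2-SVP in the gas phase. It also has a reaction energy of -49.7 kcal/mol between the minima at the two ends of the path, in electronic energy at B3LYP-D3(BJ)/def2-SVP in the gas phase.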